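The forecaster saw the two drawn structures, the list of bonds that change, and the conditions of the calculation; it saw no geometry of the saddle point and no energy. The reactant is `C=[C:5]([OH:9])/[C:2](O)=[C:1](\C)N` and the product is `C=[C:5]=[C:2](O)[C:1](C)(N)[OH:9]`. What can be read off these drawings is plain enough. The hydroxyl oxygen O9 sits on C5 in the reactant and on C1 in the product. C5-O9 breaks and C1-O9 forms. C2 lies between the two carbons. C2-C1 drops to a single bond, while C2-C5 rises to a double bond, so that C5 becomes the central carbon of a cumulated pair of double bonds. C1 ends as a saturated carbon that carries the methyl group, the amino group and the migrated hydroxyl group. No bond to hydrogen changes. The reacting atoms C1, C2, C5 and O9 form a ring of four atoms at the transition state.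

From this the forecaster reasoned toward a barrier. It pictured the oxygen bonded in part to both termini of the three-carbon fragment, and it thought that the remaining double bonds would have to twist toward the arrangement of the product. The forecaster judged that such an arrangement would have poor overlap, so the climb should lie above that of an ordinary addition or elimination. The forecaster thought that the amino group on C1 and the hydroxyl group on C2 could feed electron density into the carbon fragment, which should ease the climb without making it easy.

On the look of the saddle point the forecaster argued from the two ends of the path. It reasoned that the reactant would profit from its conjugated arrangement, whereas the product was thought to give this up. The product was expected to lie above the reactant, so the saddle point should be displaced toward the product side. The forming bond to C1 was expected to be the shorter of the two, and the breaking bond to C5 was expected to be the longer.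

The geometry comes before the energies. In the optimised saddle point the new contact appears as C1-O9 measuring 1.96 Å at the transition state, against C1-O9 measuring 1.43 Å at the product end of the path. The blind forecast of 1.97 Å for C1-O9 at the transition state was 0.01 Å too long, which counts as a hit. The bond that is given up starts with C5-O9 measuring 1.37 Å at the reactant end of the path, and the optimised structure has C5-O9 measuring 1.81 Å at the transition state. For this second distance, the forecast of 2.06 Å for C5-O9 was 0.25 Å too long.

How far each bond has come is a question for the bond orders. A word on definitions is needed here: by bond order is meant the Wiberg bond order in the IAO basis, by charge the IAO charge, at B3LYP-D3(BJ)/def2-SVP. The analysis assigns a C1-O9 bond order of 0.39 at the transition state and a C5-O9 bond order of 0.47. Along the carbon chain it finds a C2-C1 bond order of 1.05 and a C2-C5 bond order of 1.61. Expressed as progress, C1-O9 stands at 42% of its change in bond order, and C5-O9 stands at 56% of its change in bond order. On average the two forming and breaking bonds stand at 49% of their change in bond order. The same analysis yields a synchronicity of 0.85 at the transition state, and the path runs in one stage. Concerning the position of the saddle point along the path, the blind forecast that the transition state would be late does not hold: this is a central transition state.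

The charges can be followed atom by atom. O9 carries a charge of -0.47 e on O9 at the reactant end of the path and a charge of -0.59 e on O9 at the transition state. For C1 the computed values are a charge of 0.12 e on C1 at the reactant end of the path and a charge of 0.30 e on C1 at the transition state.

There remain the energies, and their convention has to be stated once: the level is ωB97M-V/def2-TZVP//B3LYP-D3(BJ)/def2-SVP in the gas phase and the energies are given in electronic energy, unless something else is named; a barrier is counted from the minimum at the reactant end of the path. The two minima are separated by a reaction energy of 18.6 kcal/mol in electronic energy between the minima at the two ends of the path at ωB97M-V/def2-TZVP//B3LYP-D3(BJ)/def2-SVP in the gas phase. For the climb, two other functionals were applied to the same geometries. One gives a barrier of 72.3 kcal/mol in electronic energy above the minimum at the reactant end of the path at B3LYP-D3(BJ)/def2-SVP in the gas phase. The other gives a barrier of 77.5 kcal/mol in electronic energy above the minimum at the reactant end of the path at M06-2X/def2-TZVP//B3LYP-D3(BJ)/def2-SVP in the gas phase. The reference treatment arrives at a barrier of 72.8 kcal/mol in electronic energy above the minimum at the reactant end of the path at ωB97M-V/def2-TZVP//B3LYP-D3(BJ)/def2-SVP in the gas phase. The blind forecast of 52.0 kcal/mol for the barrier in electronic energy above the minimum at the reactant end of the path at ωB97M-V/def2-TZVP//B3LYP-D3(BJ)/def2-SVP in the gas phase was 20.8 kcal/mol too low.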